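`Cc1cccc([C:1]#[N+:4][S-:8])c1.CO[CH:6]=[CH2:7]>>CO[C@H:6]1[C:1](c2cccc(C)c2)=[N:4][S:8][CH2:7]1`

`O=Cc1cccc([C:1]#[N+:4][S-:8])c1.CO[CH:6]=[CH2:7]>>CO[C@H:6]1[C:1](c2cccc(C=O)c2)=[N:4][S:8][CH2:7]1`

The two reactions drawn here belong to one class: read from left to right, each is a 1,3-dipolar cycloaddition of a nitrile sulfide to an alkene.

The methyl member and the formyl member share one alkene, methyl vinyl ether, and one reacting unit, a nitrile sulfide. The alkene carries a methoxy group on C6, and C7 is its bare methylene end. In the nitrile sulfide, C1 is triple-bonded to N4, N4 carries a formal plus charge, and S8, bonded to N4, carries a formal minus charge. C1 is attached to a benzene ring. In the methyl member and the formyl member alike, C1-C6 forms and S8-C7 forms. C6-C7 drops to a single bond. C1-N4 drops to a double bond. No bond breaks in either reaction. The one change from member to member is the group on the benzene ring: the methyl member has a methyl group there, and the formyl member has a formyl group. That group sits meta to the ring carbon that holds C1. It stands on no atom that gains a bond and on no neighbour of one; it is further off, out on the ring. Each product holds a five-membered ring. Its atoms in order are C1, N4, S8, C7 and C6. C6 keeps the methoxy group and C1 keeps the benzene ring, with its methyl group in the product of the methyl member and its formyl group in the product of the formyl member.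

Every barrier below is an electronic energy in the gas phase; the two barriers have the same kind of zero: the separated molecules; each structure is the one optimised at B3LYP-D3(BJ)/def2-SVP, whatever the level of its energy; two barriers that lie 1.0 kcal/mol or less apart count as too close to call.

At B3LYP-D3(BJ)/def2-SVP the barrier is 8.4 kcal/mol for the methyl member and 7.4 kcal/mol for the formyl member, a gap of 1.0 kcal/mol: too close to call.

At ωB97M-V/def2-TZVP the calculation gives 13.6 kcal/mol for the methyl member and 12.5 kcal/mol for the formyl member; the gap is 1.1 kcal/mol, and the lower barrier is the formyl member's.

Between B3LYP-D3(BJ)/def2-SVP and ωB97M-V/def2-TZVP the two barriers move by +5.2 kcal/mol (the methyl member) and +5.1 kcal/mol (the formyl member); with its sign, as the formyl member's barrier less the methyl member's, the gap reads -1.0 kcal/mol and then -1.1 kcal/mol: a move of 0.1 kcal/mol.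

Across 522 counted pairs of 364 reactions in this class, barriers move by 5.1 kcal/mol in the median, gaps by 0.4 kcal/mol, each taken without its sign; in eight of ten pairs the gap moves by 0.8 kcal/mol at most; the order that is called at B3LYP-D3(BJ)/def2-SVP, in 284 pairs, stands at ωB97M-V/def2-TZVP in 243, is turned round in none and is too close to call in 41; this pair is among those counted.

Should a further pair of this class come up, carry the gap over from B3LYP-D3(BJ)/def2-SVP to ωB97M-V/def2-TZVP unchanged and allow 0.8 kcal/mol, which covers eight cases of ten; the barriers themselves move at least twice as far: 5.1 kcal/mol in the median against 0.4 kcal/mol; the 0.8 kcal/mol comes from the spread of the gaps' moves and says nothing of the error of either level.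

Worked on this pair: a move of 0.1 kcal/mol, within the allowance of 0.8 kcal/mol; the order of the two is too close to call at B3LYP-D3(BJ)/def2-SVP and called at ωB97M-V/def2-TZVP, with the formyl member the lower.

How often such an estimate holds was counted on some computed cases of the class; for further cases it may hold less often.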